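Start with the groups at the reacting atoms, as drawn: `CC(C)O[C:6](=[CH2:8])[CH2:2][N+:4](C)(C)[O-:3]>>CC(C)O[C:6]([CH2:8][O:3][N:4](C)C)=[CH2:2]`. As drawn, from left to right, this step is a [2,3]-Meisenheimer rearrangement of an allylic amine oxide. In the reactant, N4 carries a formal plus charge and three carbon substituents: two methyl groups and the methylene carbon C2. O3 is bonded to N4 alone and carries the formal minus charge. C2 is joined to C6. C6 bears the isopropoxy group through its oxygen and is double-bonded to the methylene carbon C8, which has two hydrogens and no other heavy neighbour. In the product, C8 is bonded to O3, and O3 to N4, whose other neighbours are the two methyl groups; neither N4 nor O3 carries a formal charge there. Between the labelled atoms, C8-O3 forms and C2-N4 breaks in the same step. C6-C2 rises to a double bond, which leaves C2 as the methylene end of the product. C8-C6 drops to a single bond. The level is B3LYP-D3(BJ)/def2-SVP throughout, and the kind of energy is electronic; no structure was relaxed in a solvent model: each such model acts on the gas-phase geometries as they are; the zero of every barrier is the reactant at its lowest located minimum. This step's barrier is 20.6 kcal/mol in a conductor-like polarizable continuum model of acetonitrile and 19.1 kcal/mol in the SMD (solvation model based on density) continuum model of acetonitrile, a shift of -1.5 kcal/mol with the change of model. With 43 steps of this class counted, the same change of model shifts the barrier by -1.0 kcal/mol in the median, and by -1.5 kcal/mol to -0.8 kcal/mol in eight of ten; this step belongs to those counted and lies at the lower edge of that span. When a further step of the class is taken up, its barrier in the conductor-like model of acetonitrile less 1.0 kcal/mol stands for the one in the SMD model of acetonitrile; the margin on that is 0.5 kcal/mol (so far does the span reach from its median); no error of a continuum model is in that margin, only the spread of the shift. This step's barrier by the rule is 20.6 kcal/mol less 1.0 kcal/mol, which is 19.6 kcal/mol; in the SMD model of acetonitrile the calculation finds 19.1 kcal/mol; the two lie 0.5 kcal/mol apart, inside the margin; had nothing been taken off, 1.5 kcal/mol would lie between the two. On the same geometries the more reliable ωB97M-V/def2-TZVP puts this step's gas-phase barrier 13.4 kcal/mol higher than B3LYP-D3(BJ)/def2-SVP does.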